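In the substrate, `[C@H]1([C@](OC)(C)c2c(c(ccc2C=C(C)C)[CH:7]=[O:3])C1)O`, the aldehyde carbon C7 stands on a benzene ring, and O3 is its oxygen. The neighbouring ring carbon carries a methylene group. In the cyclohexanone proline enamine, `[C:9]1(CCCC[CH:1]=1)[N:6]1CCC[C@H]1[C:8](=O)[OH:5]`, C1 is the six-membered ring's alkene carbon that bears one hydrogen. The other alkene carbon, C9, carries N6, the nitrogen of the proline unit. On the carbon next to N6 sits the carboxylic acid group, with C8, O5 and the acidic proton H5.

Which bonds have to change? The product is `[C:8](=O)([C@H]1/[N+:6](=[C:9]2/[C@@H:1](CCCC2)[C@@H:7]([OH:3])c2ccc(C=C(C)C)c3c2C[C@@H]([C@]3(OC)C)O)CCC1)[O-:5]`. Between the two sides, C7-C1 forms, O3-H5 forms and H5-O5 breaks. C7-O3 becomes single, C9-C1 drops to a single bond, and N6-C9 rises to a double bond. In the product, N6 bears a formal positive charge and O5 a formal negative one. The change drawn is an addition of a proline enamine to an aldehyde.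

What could one foresee for the barrier? The forecaster reasoned that conjugation with the ring would make the aldehyde somewhat less reactive. That should raise the barrier a little. The enamine should be a good donor, however, and the transfer of H5 to O3 should prevent a bare alkoxide. The separated charges of the product should be costly, and the forecaster thought that the contact between carboxylate and iminium nitrogen would compensate part of that. From all this the forecaster inferred a single figure for the barrier.

And where should the proton stand? The forecaster reasoned that negative charge would build on O3 during the approach of C7 to C1. That should make O3 far more basic than O5. The forecaster expected the carbon-carbon bond to form ahead of the proton's motion. H5 should then be stretched from its normal place on O5 and should stay somewhat closer to O5 than to O3.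

What does the saddle point look like? The computed structure has lengths of 1.96 Å for C7-C1 and 1.42 Å for O3-H5 and 1.06 Å for H5-O5 at the saddle. For scale, the product has C7-C1 at 1.57 Å in the path's last minimum and O3-H5 at 0.99 Å at the product end of the path. The reactant side has H5-O5 of length 0.98 Å at the reactant end of the path. On the oxygen that receives the proton, the blind forecast of 1.33 Å for O3-H5 at the transition state lay 0.09 Å too short. The forecast of 1.12 Å for H5-O5 came out 0.06 Å too long.

Wiberg bond orders are those of GFN2-xTB. The three bonds to C1 and H5 that form or break show a bond order of 0.44 for C7-C1 at the transition state, a bond order of 0.21 for O3-H5 and a bond order of 0.63 for H5-O5. Within the enamine unit, the saddle point has a bond order of 1.31 for C9-C1 and a bond order of 1.38 for N6-C9. The two carbon-oxygen bonds show a bond order of 1.40 for C7-O3 and a bond order of 1.26 for O5-C8.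

How high is the step? Barriers count from the complex of the two partners, in gas-phase electronic energy, unless noted. The neural network potential OrbMol v2 produced both geometries and energies. The computation gives a 10.7 kcal/mol barrier. The blind forecast of 13.0 kcal/mol for the barrier was 2.3 kcal/mol too high. The barrier comes from one initial conformer.

Where does the step come out? For the reaction as a whole, the computation returns a -2.4 kcal/mol reaction energy from start to end of the path. The potential imitates ωB97M-V in def2-TZVPD. To match DFT on steps of this kind, the energy of the saddle point was lowered by three tenths of a kcal/mol.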